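`CC[C:9]1=[CH:8][C@H:1](C)[O:7][C:4](=O)[CH2:2]1`

An ethyl group sits on C9 in `CC[C:9]1=[CH:8][C@H:1](C)[O:7][C:4](=O)[CH2:2]1>>CC[C:9](/[CH:8]=[CH:1]/C)=[CH2:2].O=[C:4]=[O:7]`, a methyl group and one hydrogen sit on C1, and a carbonyl oxygen outside the ring sits on C4, while C2 is a ring methylene and C8 carries one hydrogen. As drawn, from left to right, this step is a retro-hetero-Diels-Alder loss of carbon dioxide from a 3,6-dihydro-2-pyranone to a diene. The reactant `CC[C:9]1=[CH:8][C@H:1](C)[O:7][C:4](=O)[CH2:2]1` is a six-membered ring of five carbons and one oxygen, running C9, C8, C1, O7, C4, C2 and back to C9. Its carbon-carbon double bond lies between C9 and C8, and C4, O7 and the carbonyl oxygen make up a cyclic ester group. C1 is a stereocentre as drawn. The ring is cut at two places: C2-C4 breaks and C1-O7 breaks, which gives two molecules. One is `O=[C:4]=[O:7]`, where O7-C4 rises to a double bond. The other is the open-chain diene `[CH2:2]=[C:9](/[CH:8]=[CH:1]/C)CC`. In it, C2-C9 rises to a double bond with a methylene end, C8-C1 rises to a double bond, and C9-C8 drops to a single bond. The stereocentre at C1 is lost, and the new C8-C1 double bond is drawn trans. No bond joins a pair of atoms that was unbonded in the reactant. A reaction energy is the difference between the separate, relaxed molecules of the two sides; all energies are electronic energies in the gas phase; one set of geometries, optimised at B3LYP-D3(BJ)/def2-SVP, serves both levels. This step's reaction energy is 4.1 kcal/mol at B3LYP-D3(BJ)/def2-SVP and -2.1 kcal/mol at B3LYP-D3(BJ)/def2-TZVP, a shift of -6.2 kcal/mol; so the reaction energy changes sign with the level. For this class (492 counted steps), the median shift is -6.4 kcal/mol and eight of ten fall between -7.1 kcal/mol and -5.9 kcal/mol; this step is among those counted and lies inside that span. For a further step in this class, the estimate of the reaction energy at B3LYP-D3(BJ)/def2-TZVP is the value at B3LYP-D3(BJ)/def2-SVP less 6.4 kcal/mol; the margin is 0.7 kcal/mol (how far the span above reaches from its median); such a margin covers the move from one level to the other and says nothing of the error left at the second. Worked on this step, 4.1 kcal/mol less 6.4 kcal/mol makes -2.3 kcal/mol, where B3LYP-D3(BJ)/def2-TZVP gives -2.1 kcal/mol, 0.2 kcal/mol away, inside the margin. On the same geometries ωB97M-V/def2-TZVP gives this step a reaction energy of +4.1 kcal/mol. Whether the step is uphill or downhill therefore depends on the level.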